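Look first at the groups in `CC[N+:2](=[CH2:1])[O-:6].CC(C)/[CH:5]=[CH:3]\C>>CC[N:2]1[CH2:1][C@@H:5](C(C)C)[C@@H:3](C)[O:6]1`. N2 carries an ethyl group, is bonded to O6, and stands double-bonded to C1, a bare methylene end. N2 bears the formal positive charge and O6 the formal negative one. On the other partner, C5 bears an isopropyl group, C3 bears a methyl group, and C5-C3 is the double bond.

The step drawn here, read from left to right, is a 1,3-dipolar cycloaddition of a nitrone to an alkene.

What must change? Two bonds form, C1-C5 and O6-C3, while C1-N2 and C5-C3 each drop to a single bond. The product ring holds five atoms: N2, C1, C5, C3 and O6. The transition state in question is the exo one.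

What could be foreseen from this? The forecaster reasoned that the alkene carried no activating group. It thought that ordinary orbital overlap would carry the reaction. The forecaster expected the two alkyl groups to raise the barrier. It expected the isopropyl group beside the forming C1-C5 bond to raise it further. On the energy of the whole step, the forecaster reasoned that two sigma bonds would replace two pi bonds, and it expected a strong release of energy. It expected the weak nitrogen-oxygen bond kept in the ring to temper that gain. The neighbouring alkyl groups on the ring should temper it as well.

How high is the barrier? Unless the sentence names something else, read every energy as electronic energy at ωB97M-V/def2-TZVP on geometries from B3LYP-D3(BJ)/def2-SVP in the gas phase and every barrier as measured from the separated molecules. On that footing the calculation arrives at a 13.8 kcal/mol barrier above the separated molecules, in electronic energy at ωB97M-V/def2-TZVP//B3LYP-D3(BJ)/def2-SVP in the gas phase. The blind forecast of 22.0 kcal/mol for the barrier in electronic energy above the separated molecules at ωB97M-V/def2-TZVP//B3LYP-D3(BJ)/def2-SVP in the gas phase lies 8.2 kcal/mol over the calculated value.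

Does the kind of energy alter that figure? Zero-point energy is the energy that the vibrations of a molecule retain in their lowest state. With this term included, the saddle point stands at a 15.2 kcal/mol barrier above the separated molecules, in electronic energy with zero-point energy at ωB97M-V/def2-TZVP//B3LYP-D3(BJ)/def2-SVP in the gas phase. Enthalpy brings a 14.6 kcal/mol barrier above the separated molecules, in enthalpy at ωB97M-V/def2-TZVP//B3LYP-D3(BJ)/def2-SVP in the gas phase. Free energy brings a 28.6 kcal/mol barrier above the separated molecules, in free energy (harmonic, 1 atm) at ωB97M-V/def2-TZVP//B3LYP-D3(BJ)/def2-SVP in the gas phase. The treatment of the low modes then gives a 28.9 kcal/mol barrier above the separated molecules, in free energy (low modes after Grimme, 1 atm) at ωB97M-V/def2-TZVP//B3LYP-D3(BJ)/def2-SVP in the gas phase. The standard state comes next, with a 26.7 kcal/mol barrier above the separated molecules, in free energy (harmonic, 1 M) at ωB97M-V/def2-TZVP//B3LYP-D3(BJ)/def2-SVP in the gas phase. Both changes at once yield a 27.0 kcal/mol barrier above the separated molecules, in free energy (low modes after Grimme, 1 M) at ωB97M-V/def2-TZVP//B3LYP-D3(BJ)/def2-SVP in the gas phase.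

Does the starting point matter as well? The two partners also form a complex, and this second zero carries a 17.8 kcal/mol barrier above the complex of the two partners, in electronic energy at ωB97M-V/def2-TZVP//B3LYP-D3(BJ)/def2-SVP in the gas phase. In free energy the same zero carries a 21.7 kcal/mol barrier above the complex of the two partners, in free energy (harmonic, 1 atm) at ωB97M-V/def2-TZVP//B3LYP-D3(BJ)/def2-SVP in the gas phase.

How far apart do the two zeros lie? Counted from the complex of the two partners the barrier in electronic energy at B3LYP-D3(BJ)/def2-SVP in the gas phase is 5.7 kcal/mol higher than counted from the separated molecules. One caution: in a basis of this size each partner borrows the other's basis functions once the two are close, which lowers the complex and the transition state by a few kcal/mol against the separated molecules (basis-set superposition).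

Where does the step lead? The path ends with a reaction energy of -29.9 kcal/mol between the minima at the two ends of the path, in electronic energy at ωB97M-V/def2-TZVP//B3LYP-D3(BJ)/def2-SVP in the gas phase. The geometry calculation has a reaction energy of -24.2 kcal/mol between the minima at the two ends of the path, in electronic energy at B3LYP-D3(BJ)/def2-SVP in the gas phase. The full count gives a reaction energy of -34.4 kcal/mol between the separate, relaxed molecules of the two sides, in electronic energy at ωB97M-V/def2-TZVP//B3LYP-D3(BJ)/def2-SVP in the gas phase. The blind forecast of -26.0 kcal/mol for the reaction energy in electronic energy between the separate, relaxed molecules of the two sides at ωB97M-V/def2-TZVP//B3LYP-D3(BJ)/def2-SVP in the gas phase lies 8.4 kcal/mol over the calculated value.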